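`CO[C:1]1=[CH:9][CH:7]=[CH:4][C@@H:5]1[SiH3:3]>>CO[C:1]1([SiH3:3])[CH:9]=[CH:7][CH:4]=[CH:5]1`

`Fc1ccc([C:1]2=[CH:9][CH:7]=[CH:4][C@@H:5]2[SiH3:3])cc1>>Fc1ccc([C:1]2([SiH3:3])[CH:9]=[CH:7][CH:4]=[CH:5]2)cc1`

Taken from left to right as drawn, the one reaction is a [1,5]-sigmatropic shift of a silyl group around a cyclopentadiene ring and so is the other.

The one change from the methoxy member to the 4-fluorophenyl member is the group on C1: the methoxy member carries a methoxy group, joined through its oxygen, and the 4-fluorophenyl member carries a 4-fluorophenyl group, joined through a carbon of its benzene ring. On the left-hand side of each reaction stands a substituted cyclopentadiene, a ring of five carbon atoms with two carbon-carbon double bonds and one saturated ring carbon, which bears a silyl group and a hydrogen. That saturated carbon is C5, and C1 is bonded directly to it. On the right-hand side stands the isomer in which C1 is the saturated ring carbon, bearing the silyl group and the varied group, and C5 bears a hydrogen alone. For both members, the bond Si3-C1 forms and the bond Si3-C5 breaks. In the ring, C5-C4 and C9-C7 each rise to a double bond, and C1-C9 and C7-C4 each drop to a single bond. On the left-hand side the varied group stands on C1, next to the silyl-bearing C5; on the right-hand side it shares C1 with the silyl group. C1 is itself an atom whose bonds change. The fluorine of the 4-fluorophenyl member stands further off, on the benzene ring position opposite the carbon bonded to C1.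

A difference of 1.0 kcal/mol or less is too close to call; above that, the lower reaction energy is the more negative or less positive one; the same structures, those optimised at B3LYP-D3(BJ)/def2-SVP, are used at both levels; only the level changes; the reaction energies stay electronic and in the gas phase; a reaction energy is, for both members, the difference between the reactant and the product, each at its lowest located minimum, left-hand side subtracted from right-hand side. At B3LYP-D3(BJ)/def2-SVP the reaction energy of the methoxy member is 14.8 kcal/mol and that of the 4-fluorophenyl member 7.7 kcal/mol: a difference of 7.1 kcal/mol, and the 4-fluorophenyl member lies lower. At B3LYP-D3(BJ)/def2-TZVP the methoxy member shows a reaction energy of 14.1 kcal/mol, the 4-fluorophenyl member one of 7.3 kcal/mol; the 4-fluorophenyl member's reaction energy is the lower of the two, by 6.8 kcal/mol. Run the 4-fluorophenyl member's reaction forwards and the methoxy member's backwards, on paper: the energy of that exchange is the 4-fluorophenyl member's reaction energy less the methoxy member's. Putting B3LYP-D3(BJ)/def2-TZVP in place of B3LYP-D3(BJ)/def2-SVP shifts the methoxy member's reaction energy by -0.7 kcal/mol and the 4-fluorophenyl member's by -0.4 kcal/mol; the difference was -7.1 kcal/mol and becomes -6.8 kcal/mol: a change of 0.3 kcal/mol. From 107 reactions of this class 132 pairs were formed and counted: a reaction energy shifts by 0.4 kcal/mol in the median, a difference by 0.4 kcal/mol (sizes only); eight in ten differences change by 0.8 kcal/mol at most; 112 pairs can be ranked at B3LYP-D3(BJ)/def2-SVP, and at B3LYP-D3(BJ)/def2-TZVP the ranking is unchanged in 101, reversed in none and lost, as too close, in 11; this pair is part of that count. For a pair of the class that was not counted, no correction is applied: the difference at B3LYP-D3(BJ)/def2-SVP is taken over at B3LYP-D3(BJ)/def2-TZVP, and eight times out of ten that misses by 0.8 kcal/mol or less; the ranking is kept in 101 of 112 ranked pairs; single reaction energies are shifted no more than differences in this class: 0.4 kcal/mol against 0.4 kcal/mol in the median; the counts compare one setting with the other and give no verdict on either level. This pair: a change of 0.3 kcal/mol in the difference, within the 0.8 kcal/mol that covers eight pairs in ten; the 4-fluorophenyl member stays the lower member, at B3LYP-D3(BJ)/def2-SVP and at B3LYP-D3(BJ)/def2-TZVP.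

How often such an estimate holds was counted on some computed cases of the class; for further cases it may hold less often.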